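I begin with the atoms as drawn. One molecule is `O=[N+]([O-])c1ccc([C:6]#[N+:7][CH2-:3])cc1`. C3 is a methylene end with the formal negative charge, N7 carries the formal positive charge, and C6 bears the nitrophenyl ring. The other molecule is a terminal alkyne, `c1coc([C:4]#[CH:2])c1` in one member and `FC(F)[C:4]#[CH:2]` in the other. C2 bears only hydrogen. C4 bears the group that varies: 2-furyl or difluoromethyl. That is the one change, and it stands directly on a reacting atom.

Now the step, for the 2-furyl member: `O=[N+]([O-])c1ccc([C:6]#[N+:7][CH2-:3])cc1.c1coc([C:4]#[CH:2])c1>>O=[N+]([O-])c1ccc([C:6]2=[N:7][CH2:3][CH:2]=[C:4]2c2ccco2)cc1`. The difluoromethyl member runs the same way: `O=[N+]([O-])c1ccc([C:6]#[N+:7][CH2-:3])cc1.FC(F)[C:4]#[CH:2]>>O=[N+]([O-])c1ccc([C:6]2=[N:7][CH2:3][CH:2]=[C:4]2C(F)F)cc1`. I read two new bonds. C6-C4 forms and C3-C2 forms. A ring of five atoms closes, C6-N7 drops from a triple to a double bond, and in the product C4 and C2 are joined by a double bond.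

What should the group do? The forecaster reasoned that the difluoromethyl group would pull density out of the triple bond and lower its empty orbital. It would also leave C4 open for the approach of C6. The forecaster expected only a weak effect from the furyl ring. Its oxygen would push density back into the alkyne. The forecaster concluded that the difluoromethyl alkyne would have the lower barrier. It reasoned that the margin would be small because both groups would be only moderate activators.

The level is ωB97M-V/def2-TZVP//B3LYP-D3(BJ)/def2-SVP in the gas phase and the energies are given in electronic energy, unless something else is named; a barrier is counted from the separated molecules. On the direction, the blind forecast that the difluoromethyl member would have the lower barrier holds: the barrier in electronic energy above the separated molecules at ωB97M-V/def2-TZVP//B3LYP-D3(BJ)/def2-SVP in the gas phase for the difluoromethyl member, 2.7 kcal/mol, is lower than that for the 2-furyl member, 6.2 kcal/mol. On the size, the blind forecast of 1.5 kcal/mol for the gap by which the difluoromethyl member would lie below the other, both barriers taken in electronic energy above the separated molecules at ωB97M-V/def2-TZVP//B3LYP-D3(BJ)/def2-SVP in the gas phase, came out 2.0 kcal/mol too small, which counts as a hit. Between the two members, the barrier in electronic energy above the separated molecules at ωB97M-V/def2-TZVP//B3LYP-D3(BJ)/def2-SVP in the gas phase of the 2-furyl member lies 3.5 kcal/mol above that of the difluoromethyl member.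

I turn to the transition states. The group stands on C4. I ask about C6-C4, then about C3-C2. By bond order is meant the Wiberg bond order in the IAO basis, at B3LYP-D3(BJ)/def2-SVP. How far has each bond come? The two members are about the same in the mean share of their change in bond order that the two forming bonds have made, the share of its change in bond order that C6-C4 has made and the share of its change in bond order that C3-C2 has made, all at the transition state. Where do the two saddle points sit on the path? The transition state is early in both members. Now the difluoromethyl member alone. At the transition state of the difluoromethyl member, C3-C2 and C6-C4 are about equally far along.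

How evenly do the two bonds change in each member? The synchronicity at the transition state of the 2-furyl member, 0.73, is smaller than that at the transition state of the difluoromethyl member, 0.92.

Where does the step end? The reaction energy in electronic energy between the separate, relaxed molecules of the two sides at ωB97M-V/def2-TZVP//B3LYP-D3(BJ)/def2-SVP in the gas phase for the difluoromethyl member, -101.0 kcal/mol, is lower than that for the 2-furyl member, -97.9 kcal/mol.

One last look, at the geometry's own level. The barrier in electronic energy above the separated molecules at B3LYP-D3(BJ)/def2-SVP in the gas phase for the 2-furyl member, 2.1 kcal/mol, is higher than that for the difluoromethyl member, -0.5 kcal/mol.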